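On seeing `CC[C@H:5](COC(C)=O)[C:4](=O)[N:8]=[N+:7]=[N-:2]>>CC[C@H:5](COC(C)=O)[N:8]=[C:4]=O.[N:7]#[N:2]`, the forecaster reasoned that C5 should migrate from C4 to N8 as N7 and N2 depart as dinitrogen, and that all of this should happen in one transition state. The step drawn here, read from left to right, is a Curtius rearrangement. As drawn, C5 bears a hydrogen, an ethyl group and a side chain that ends in an acetate ester. C4 is a carbonyl carbon bound to C5 and to N8, and N8, N7 and N2 form the azide chain. On the product side, C5-N8 is a new bond, C5-C4 and N8-N7 are lost, C4-N8 rises to a double bond, and N7-N2 rises to a triple bond.

The forecaster reasoned that the transition state should carry some cationic character on the migrating carbon. It argued that a secondary carbon should stabilise that character better than a primary one. The forecaster judged that the ester group, one carbon removed, should counteract this slightly. It expected a large driving force from the loss of dinitrogen, and it expected the new carbon-nitrogen bond to be poorly developed at the transition state. The forecaster concluded that the loss of the carbon-carbon bond would be only partly compensated there. It reasoned from acyl azides with simple alkyl migrating groups toward a single figure for the barrier. The forecaster expected C5-C4 to be stretched from its single-bond length. It reasoned that N8-N7 should lengthen as dinitrogen begins to leave. The forecaster argued that a stretched C5-C4 bond, an unformed C5-N8 bond and a partly advanced loss of nitrogen should place the transition state in a central position between reactant and product.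

Now the calculation. The two bonds that break start from C5-C4 at 1.51 Å at the reactant end of the path and N8-N7 at 1.24 Å. On the carbon side, the optimised structure has C5-C4 at 1.60 Å at the transition state. The forecast of 1.95 Å for C5-C4 came out 0.35 Å too long. The nitrogen side shows N8-N7 at 1.80 Å. The forecast of 1.60 Å for N8-N7 came out 0.20 Å too short. The forming bond appears as C5-N8 at 2.19 Å, set against C5-N8 at 1.44 Å at the product end of the path.

The question of height comes next, and here energies are given in electronic energy at M06-2X/def2-TZVP//B3LYP-D3(BJ)/def2-SVP in the gas phase, unless something else is named, and a barrier is counted from the minimum at the reactant end of the path. With the saddle point and the minima on both sides kept as optimised at B3LYP-D3(BJ)/def2-SVP, the barrier in electronic energy above the minimum at the reactant end of the path in the gas phase comes to 33.8 kcal/mol at B3LYP-D3(BJ)/def2-SVP, 28.4 kcal/mol at B3LYP-D3(BJ)/def2-TZVP, 30.5 kcal/mol at M06-2X/6-31G(d), 33.4 kcal/mol at PBE0-D3(BJ)/def2-TZVP and 29.6 kcal/mol at M06-2X/def2-TZVP. The blind forecast of 28.0 kcal/mol for the barrier in electronic energy above the minimum at the reactant end of the path at M06-2X/def2-TZVP//B3LYP-D3(BJ)/def2-SVP in the gas phase came out 1.6 kcal/mol too low, which counts as a hit. For the step as a whole, the calculation has a reaction energy in electronic energy between the minima at the two ends of the path at M06-2X/def2-TZVP//B3LYP-D3(BJ)/def2-SVP in the gas phase that comes to -54.5 kcal/mol.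

What remains is the look of the transition state. For this question, by bond order is meant the Wiberg bond order in the IAO basis, by charge the IAO charge, at B3LYP-D3(BJ)/def2-SVP. Along the path the bonds change in one stage. The optimised structure has C5-C4 with a bond order of 0.76 at the transition state and N8-N7 with a bond order of 0.47, alongside C5-N8 with a bond order of 0.16. Measured against the two ends of the step, N8-N7 has made 67% of its change in bond order, while C5-C4 has made 20% of its change in bond order. For the new bond, C5-N8 has made 15% of its change in bond order. At the transition state, N8-N7 is further along than C5-C4, and along the path N8-N7 changes before C5-C4. Over the three bonds the calculation gives this figure: the three forming and breaking bonds have made 34% of their change in bond order on average at the transition state, with a synchronicity of 0.52 at the transition state. The blind forecast that the transition state would be central does not hold: the saddle point is early.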